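Notes to self on this dipole and alkyne pair. Start with what is drawn. The dipole is `O=C1CC[N+:8](=[CH2:1])[N-:5]1`, built on a five-membered ring. C1 is a bare methylene, double-bonded to N8, and N8 carries the positive charge. N5 sits next to N8 in the ring, carries the negative charge and is bonded to the ring carbonyl carbon. The alkyne is `COC(=O)OC[C:6]#[CH:2]`. C2 is the terminal carbon and has one hydrogen, while C6 bears a methylene group that leads through oxygen to the methyl carbonate.

Two bonds have to form, and the alkyne can meet the dipole in two orientations. The substituted carbon at nitrogen path is `O=C1CC[N+:8](=[CH2:1])[N-:5]1.COC(=O)OC[C:6]#[CH:2]>>COC(=O)OC[C:6]1=[CH:2][CH2:1][N:8]2CCC(=O)[N:5]21`: C1-C2 forms and N5-C6 forms, giving `COC(=O)OCC1=CCN2CCC(=O)N12`. The substituted carbon at carbon path is `O=C1CC[N+:8](=[CH2:1])[N-:5]1.COC(=O)OC[C:6]#[CH:2]>>COC(=O)OC[C:6]1=[CH:2][N:5]2C(=O)CC[N:8]2[CH2:1]1`: C1-C6 forms and N5-C2 forms, giving `COC(=O)OC[C:6]1=[CH:2][N:5]2C(=O)CC[N:8]2[CH2:1]1`. On both paths C1-N8 drops to a single bond and C2-C6 drops from a triple to a double bond.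

The forecaster reasoned that the ring carbonyl would draw on the lone pair of N5 and leave the dipole on the electron-poor side. It reasoned that the chain on C6 would act as a mild donor and place the filled alkyne density on C6, which is probably mistaken, as a donor there would push that density towards the terminal C2. The forecaster expected that C6 would pair with the electrophilic C1, and that the substituted carbon at carbon path would have the lower barrier. It thought that the bare methylene C1 should take the chain on C6 at little cost, whereas N5 should make a poorer neighbour for that chain. The forecaster judged that the bias from one remote substituent would be modest, and it put a figure on the gap.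

The setting, unless another is named: electronic energy, ωB97M-V/def2-TZVP//B3LYP-D3(BJ)/def2-SVP, the gas phase, with a barrier measured from the separated molecules. On the ordering of the two barriers, the blind forecast that the substituted carbon at carbon path would have the lower barrier does not hold: the barrier in electronic energy above the separated molecules at ωB97M-V/def2-TZVP//B3LYP-D3(BJ)/def2-SVP in the gas phase on the substituted carbon at carbon path, 7.7 kcal/mol, is higher than that on the substituted carbon at nitrogen path, 4.8 kcal/mol. The blind forecast of 2.0 kcal/mol for the gap by which the substituted carbon at carbon path would lie below the other, both barriers taken in electronic energy above the separated molecules at ωB97M-V/def2-TZVP//B3LYP-D3(BJ)/def2-SVP in the gas phase, came out 4.9 kcal/mol too large.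

Now the two paths side by side. The barrier in electronic energy above the separated molecules at ωB97M-V/def2-TZVP//B3LYP-D3(BJ)/def2-SVP in the gas phase of the substituted carbon at nitrogen path lies 2.9 kcal/mol below that of the substituted carbon at carbon path. The substituted carbon at nitrogen path is favoured over the substituted carbon at carbon path, of the paths computed.

For the products, the reaction energy in electronic energy between the separate, relaxed molecules of the two sides at ωB97M-V/def2-TZVP//B3LYP-D3(BJ)/def2-SVP in the gas phase on the substituted carbon at carbon path, -61.8 kcal/mol, and that on the substituted carbon at nitrogen path, -61.3 kcal/mol, are about the same.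

Next come the saddle points themselves. By bond order is meant the Wiberg bond order in the IAO basis, by charge the IAO charge, at B3LYP-D3(BJ)/def2-SVP. The transition state is early in both paths. The two paths are about the same in the mean share of their change in bond order that the two forming bonds have made, the charge on C1 and the charge on N5, all at the transition state. One difference between them lies in the synchronicity: the synchronicity at the transition state of the substituted carbon at carbon path, 0.87, is larger than that at the transition state of the substituted carbon at nitrogen path, 0.74.

Then the alkyne carbons, one path at a time. On the substituted carbon at nitrogen path the saddle point has C2 with a charge of -0.24 e at the transition state of the substituted carbon at nitrogen path and C6 with a charge of -0.01 e. The other path has C2 with a charge of -0.16 e at the transition state of the substituted carbon at carbon path and C6 with a charge of -0.11 e.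

The level of the geometries has its own pair of barriers: the barrier in electronic energy above the separated molecules at B3LYP-D3(BJ)/def2-SVP in the gas phase on the substituted carbon at carbon path, 2.7 kcal/mol, is higher than that on the substituted carbon at nitrogen path, -1.0 kcal/mol.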